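`C[C:6]1=[CH:5][C@@H:2]2[CH2:4][CH2:9][C@H:10]1[C:8](C)=[C:3]2C#N`

Take the two bonds that have to break, C2-C4 and C10-C9, straight from the reaction as drawn: `C[C:6]1=[CH:5][C@@H:2]2[CH2:4][CH2:9][C@H:10]1[C:8](C)=[C:3]2C#N>>C[c:6]1[cH:10][c:8](C)[c:3](C#N)[cH:2][cH:5]1.[CH2:9]=[CH2:4]`. As drawn, from left to right, this step is a retro-Diels-Alder loss of an alkene from a bicyclooctadiene to an arene.

What do you have on the left? `CC1=C[C@@H]2CC[C@H]1C(C)=C2C#N` is a bicyclic diene, a six-membered ring spanned by a two-carbon bridge. And on the right? Two molecules: `Cc1ccc(C#N)c(C)c1`, a benzene ring bearing a cyano group and two methyl groups, and ethene, `C=C`.

Which bonds are new? You will find no bond between atoms that were apart on the left. With C2-C4 and C10-C9 gone, the bridge carbons C4 and C9 are held to each other by C9-C4 alone, and C9-C4 rises to a double bond. In the ring that carries on into the arene, C2-C5, C2-C3, C6-C10 and C10-C8 each gain double-bond character, while the drawn double bonds C5-C6 and C8-C3 become bonds of the arene ring.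

What sits at the reacting atoms? C2 and C10 each bear one hydrogen, and C4 and C9 are methylene carbons. C3 bears the cyano group, and C6 and C8 each bear a methyl group. In the arene, the methyl group on C8 is ortho to the cyano group on C3, and the one on C6 is para to it.

The two reaction energies told here are taken between the separate, relaxed molecules of the two sides, as the product side's energy less the reactant side's; the class is one in which one molecule becomes two; geometries, harmonic frequencies and energies are all computed at B3LYP-D3(BJ)/def2-SVP in the gas phase; each species counts as an ideal gas at 1 atm, 298.15 K. This step has an electronic reaction energy of 3.3 kcal/mol; in free energy it stands at -15.1 kcal/mol: a correction of -18.4 kcal/mol. The entropy term alone comes to -15.1 kcal/mol: two molecules move and turn freely where one did, and what was vibration is now free motion; zero-point energy and thermal enthalpy make up the other -3.3 kcal/mol of the correction. Leaving the class aside and counting all 8,144 computed steps in which one molecule becomes two, none larger than 24 non-hydrogen atoms, the corrections have their median at -15.1 kcal/mol; -17.1 kcal/mol to -13.3 kcal/mol holds four in five; without a class to go by, the estimate is the electronic reaction energy less 15.1 kcal/mol, give or take 2.0 kcal/mol. That margin comes from the steps counted, most of which lose a small molecule, and does not hold for every class: many steps that split a molecule take off about 18 kcal/mol. In this class by itself 149 steps are counted: a median correction of -16.5 kcal/mol, with four in five from -17.0 kcal/mol to -15.8 kcal/mol; the step told here stands under that range. To estimate the reaction energy in free energy of a further step of this class, take 16.5 kcal/mol off its electronic reaction energy and allow 0.7 kcal/mol, that range's farthest reach from its median; it is the correction's spread that the margin measures: how accurate the reaction energy is at this level is another matter. Here the rule by the count of molecules yields -11.8 kcal/mol and the calculation -15.1 kcal/mol: a gap of 3.3 kcal/mol, outside that rule's margin of 2.0 kcal/mol. The class's rule, worked likewise: 3.3 kcal/mol less 16.5 kcal/mol gives -13.2 kcal/mol, 1.9 kcal/mol from the computed -15.1 kcal/mol, outside the class's margin of 0.7 kcal/mol; the nearer estimate is the class's.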